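`CO[C+:8]([CH:9]=[CH2:1])[C:6](OC)=[CH2:5]`

Which bonds have to be made and broken among C1, C5, C6, C8 and C9 in `CO[C+:8]([CH:9]=[CH2:1])[C:6](OC)=[CH2:5]>>CO[C:8]1=[C:6](OC)[CH2:5][CH2:1][CH+:9]1`, and how high is the barrier of this step?

As drawn, from left to right, this step is a 4 pi electrocyclic ring closure of a pentadienyl cation.

The bond to be made is C1-C5, and it joins the two ends of the chain. No bond breaks outright: C1-C9 drops to a single bond and C6-C5 drops to a single bond, and both atoms of each pair stay bonded.

Now read the reactant from one end to the other. It is an open cation of five carbons in the sequence C1, C9, C8, C6, C5, with one positive charge, drawn on the middle carbon C8. Two double bonds flank that centre, one between C1 and C9, the other between C5 and C6. C8 carries a methoxy group, and C6 carries a second methoxy group, so the two oxygen-bearing carbons stand side by side in the chain. C9 carries one hydrogen, and the two terminal carbons C1 and C5 are methylene ends with two hydrogens each; no other substituent is attached to the reacting atoms.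

The product has a ring of five carbons, closed by the new bond C1-C5. C1 and C5 are ring methylene groups joined to each other, a double bond now links C6 and C8, each still with its methoxy group, and the positive charge is drawn on C9, which holds its one hydrogen.

Counted from the reactant at its lowest located minimum: electronic energies, gas phase, geometries from B3LYP-D3(BJ)/def2-SVP throughout. The barrier of this step: 13.7 kcal/mol at B3LYP/def2-SVP; 13.0 kcal/mol at B3LYP-D3(BJ)/def2-SVP; the move, -0.7 kcal/mol. Its class, 188 steps computed alike, has a median of -1.3 kcal/mol for that change, with eight of ten from -2.4 kcal/mol to -0.2 kcal/mol: this step lies inside that span. In eight of ten or more of these steps the class's median, added to the barrier at B3LYP/def2-SVP, gave the barrier at B3LYP-D3(BJ)/def2-SVP to within 1.1 kcal/mol: on a next step of the class computed alike allow for that much. This step's own sum, 12.4 kcal/mol, misses its barrier at B3LYP-D3(BJ)/def2-SVP by 0.6 kcal/mol: within the allowance; without the median added the miss is 0.7 kcal/mol; this step is one of the 188 steps counted.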